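In `CO[C@@H]1[C@@H](C)[C@H:3]2[C:7](=O)[O:4][C@@H:9]1[CH:8]=[CH:1]2>>O=[C:7]=[O:4].CO[C@@H]1[C@@H](C)[CH:3]=[CH:1][CH:8]=[CH:9]1`, C3 carries one hydrogen and stands next to the methyl-bearing ring carbon, and C9 carries one hydrogen and stands next to the methoxy-bearing ring carbon. The step drawn here, read from left to right, is a retro-Diels-Alder loss of carbon dioxide from the bicyclic adduct of a 2-pyrone and an alkene. The reactant `CO[C@@H]1[C@@H](C)[C@@H:3]2[CH:1]=[CH:8][C@H:9]1[O:4][C:7]2=O` has three bridges between C3 and C9: the ester bridge of C7 and O4, the alkene bridge of C1 and C8, and the saturated bridge of the two substituted carbons. C7 bears a carbonyl oxygen and is bonded to C3 and O4, while O4 is bonded to C9. On the product side stand two molecules. One is carbon dioxide, `O=[C:7]=[O:4]`, built from C7, O4 and the carbonyl oxygen. The other is `CO[C@H]1[CH:9]=[CH:8][CH:1]=[CH:3][C@@H]1C`, a cyclohexadiene with a six-membered ring of carbon atoms and its methoxy and methyl groups on neighbouring saturated carbons. Two bonds break: C3-C7 and C9-O4. No bond forms between atoms that are unbonded in the adduct. O4-C7 rises to a double bond. C3-C1 rises to a double bond, C8-C9 rises to a double bond, and C1-C8 drops to a single bond. The comparison is of electronic energies in the gas phase; the geometries come from B3LYP-D3(BJ)/def2-SVP and stay the same at both levels; by reaction energy is meant the difference between the separate, relaxed molecules of the two sides. This step's reaction energy reads -2.0 kcal/mol at B3LYP-D3(BJ)/def2-SVP and -0.7 kcal/mol at ωB97M-V/def2-TZVP, a shift of +1.3 kcal/mol. For this class (384 counted steps), the same change of level shifts the reaction energy by +1.5 kcal/mol in the median, by +0.7 kcal/mol to +2.7 kcal/mol in eight of ten; among those counted, this step lies inside that span. As to a further step of the class, its reaction energy at B3LYP-D3(BJ)/def2-SVP plus 1.5 kcal/mol stands for the one at ωB97M-V/def2-TZVP, usually to within 1.2 kcal/mol (how far the span above reaches from its median); the margin is on the shift between the two levels alone, not on how accurate either level is. Worked on this step, -2.0 kcal/mol plus 1.5 kcal/mol makes -0.5 kcal/mol; at ωB97M-V/def2-TZVP the calculation gives -0.7 kcal/mol, a gap of 0.2 kcal/mol, inside the margin.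

How often such an estimate holds was counted on some computed cases of the class; for further cases it may hold less often.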